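Let us begin with what the drawing shows. The reactant is `C=[C:9]([NH:2]N)[CH2:7][C:8]#N`. C9 is an alkene carbon: it carries a terminal methylene group by a double bond, the hydrazinyl nitrogen N2, and the methylene carbon C7. C7 in turn carries the cyano carbon C8. N2 bears one hydrogen and an amino group. On the other side of the arrow we have two molecules, `C=[C:9]=[CH2:7]` and `N#[C:8][NH:2]N`.

Which bonds have to change? Set the two drawings side by side. N2-C8 forms. C7-C8 breaks, and N2-C9 breaks as well. C7-C9 rises to a double bond, so C9 is the middle carbon of the allene and C7 one of its terminal carbons. The four atoms N2, C9, C7 and C8 are the reacting ones, and at the saddle point they form a ring of four atoms. In effect the cyano group changes hands, from C7 to N2.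

What would one say from the structures alone? The forecaster reasoned that a four-membered cyclic transition state leaves the electrons poorly delocalised, so it expected the barrier to be high. It thought that a nucleophilic hydrazine nitrogen and an electrophilic nitrile carbon would help the new bond somewhat. The forecaster judged that two sigma bonds are given up for one sigma bond and a cumulated pi bond, and that the barrier should reflect this. On the geometry, the forecaster argued that the nitrogen lone pair could engage the nitrile pi system while the methylene carbon had not departed. It reasoned that carbanion-like character at C7 would be stabilised only once the allene begins to form. The new nitrogen-carbon bond was therefore expected to be relatively short, and the breaking carbon-carbon bond was expected to be stretched beyond it.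

Now the picture at the saddle point. The calculation gives N2-C8 at 1.50 Å and C7-C8 at 1.80 Å and N2-C9 at 2.06 Å at the transition state. On the new bond: the forecast of 1.85 Å for N2-C8 was 0.35 Å too long. On the carbon-carbon bond that breaks: the forecast of 2.05 Å for C7-C8 was 0.25 Å too long.

How far has each bond come? One word on definitions: bond orders are Wiberg bond orders in the IAO basis and charges are IAO charges, at B3LYP-D3(BJ)/def2-SVP on the data set's geometries. For the cyano transfer, N2-C8 has made 72% of its change in bond order at the transition state, and C7-C8 has made 46% of its change in bond order. On these two bonds: the blind forecast that N2-C8 would be further along than C7-C8 at the transition state holds: at the transition state, C7-C8 is less advanced than N2-C8. For the bond from nitrogen to the alkene carbon, N2-C9 has made 64% of its change in bond order at the transition state, and at the transition state, C7-C8 is less advanced than N2-C9. The ring also holds C7-C9 with a bond order of 1.30 at the transition state. Where does the charge sit in the ring? The calculation finds C7 with a charge of -0.37 e and C8 with a charge of 0.13 e. Over the whole ring, on average the three forming and breaking bonds stand at 60% of their change in bond order, and the saddle point is late.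

Only now do we ask how high the saddle point stands. For what comes next, energies are given in electronic energy at B3LYP-D3/TZVP in the gas phase, unless something else is named, and a barrier is counted from the reactant as the data set optimised it on its own. Bond orders and charges are ours, at B3LYP-D3(BJ)/def2-SVP on the geometries of the RGD1 data set; the energies are that set's own, at B3LYP-D3/TZVP; the set assigned the saddle point to this reaction with a trained classifier, and it reports no path followed from it at a DFT level. The calculation gives an 86.0 kcal/mol barrier in electronic energy at B3LYP-D3/TZVP in the gas phase (above the reactant as the data set optimised it on its own). On that height: the blind forecast of 49.0 kcal/mol for the barrier in electronic energy at B3LYP-D3/TZVP in the gas phase (above the reactant as the data set optimised it on its own) was 37.0 kcal/mol too low. How do the two sides compare? The calculation gives a reaction energy of 38.4 kcal/mol in electronic energy at B3LYP-D3/TZVP in the gas phase (between the molecules of the two sides, each as the data set optimised it on its own). For the way back, from allene and the cyano hydrazine, it gives a reverse barrier in electronic energy at B3LYP-D3/TZVP in the gas phase (above the separate products, each as the data set optimised it on its own) that comes to 47.6 kcal/mol.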